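Notes on a double hydrogen transfer. The forecaster could see the structures, the bonds that change, the level and the medium; it could see no number of the calculation. What it had to go on: `C[CH:3](C)[CH3:7].N/[N:9]=[CH:4]\N>>C[C:3](C)=[CH2:7].N[NH:9][CH2:4]N`. Partner A is `C[CH:3](C)[CH3:7]`, which bears C3, H3, C7 and H7, and partner B is `N/[CH:4]=[N:9]\N`, which bears C4 and N9.

Reading the drawing: C3 carries two methyl groups and H3, and C7 is a third methyl carbon, bearing H7. In partner B, C4 and N9 are joined by a double bond, and each of the two carries an amino group. H3 moves from C3 to C4 and H7 moves from C7 to N9. So two bonds form, H3-C4 and H7-N9, and two break, C3-H3 and C7-H7. C3-C7 rises to a double bond and C4-N9 drops to a single bond. The six atoms C3, H3, C4, N9, H7 and C7 make up the ring of the transition state.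

The forecaster reasoned that taking two hydrogens off partner A would be strongly uphill and that hydrogenating the carbon-nitrogen double bond would pay only part of that back. It reasoned that loosening two strong carbon-hydrogen bonds in one cyclic arrangement would be costly. The barrier should be of the sort that an uncatalysed dehydrogenation of an alkane by an unsaturated acceptor would need. The forecaster judged that the two methyl groups on C3 would make C3-H3 the weaker of the two breaking bonds. It expected C3-H3 to be stretched a little further than the primary bond C7-H7. The forecaster reasoned that a step close to thermoneutral, with both hydrogens in mid-transfer, would have a central transition state.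

Energies come next. The level is ωB97M-V/def2-TZVP//B3LYP-D3(BJ)/def2-SVP in the gas phase and the energies are given in electronic energy, unless something else is named; a barrier is counted from the complex of the two partners. Split by partner, the 63.0 kcal/mol of electronic energy to distort partner A, the 18.1 kcal/mol of electronic energy to distort partner B and the electronic interaction energy of -25.6 kcal/mol between them add up to the barrier of 55.5 kcal/mol in electronic energy above the separated molecules at B3LYP-D3(BJ)/def2-SVP in the gas phase. The height of the step comes out as a barrier of 67.0 kcal/mol in electronic energy above the complex of the two partners at ωB97M-V/def2-TZVP//B3LYP-D3(BJ)/def2-SVP in the gas phase. The blind forecast of 44.0 kcal/mol for the barrier in electronic energy above the complex of the two partners at ωB97M-V/def2-TZVP//B3LYP-D3(BJ)/def2-SVP in the gas phase came out 23.0 kcal/mol too low. Next comes a 16.7 kcal/mol reaction energy in electronic energy between the minima at the two ends of the path at ωB97M-V/def2-TZVP//B3LYP-D3(BJ)/def2-SVP in the gas phase. At this level and between these minima, the step is further uphill than the forecaster's guess of close to thermoneutral. Between the frontier orbitals of the two partners, the gap from the HOMO of partner A to the LUMO of partner B at B3LYP-D3(BJ)/def2-SVP, 9.7 eV, is larger than the gap from the HOMO of partner B to the LUMO of partner A at B3LYP-D3(BJ)/def2-SVP, 6.8 eV.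

Now the geometry. The tertiary side begins with C3-H3 measuring 1.10 Å at the reactant end of the path, and the optimised structure has C3-H3 measuring 1.36 Å at the transition state. The forecast of 1.42 Å for C3-H3 came out 0.06 Å too long, which counts as a hit. The methyl side begins with C7-H7 measuring 1.10 Å at the reactant end of the path, and the computed saddle point has C7-H7 measuring 1.48 Å at the transition state. The forecast of 1.36 Å for C7-H7 came out 0.12 Å too short. On the receiving side, the transition state has H3-C4 measuring 1.36 Å and H7-N9 measuring 1.21 Å. The far end of the path has H3-C4 measuring 1.10 Å at the product end of the path and H7-N9 measuring 1.02 Å.

Bond orders give the other view. The bond orders are of Wiberg's kind, in the IAO basis and the charges are IAO charges, at B3LYP-D3(BJ)/def2-SVP. The bonds giving up their hydrogens show a bond order of 0.45 for C3-H3 at the transition state and a bond order of 0.36 for C7-H7. The new bonds to hydrogen show a bond order of 0.47 for H3-C4 and a bond order of 0.56 for H7-N9. Between the heavy atoms there is a bond order of 1.31 for C3-C7 and a bond order of 1.23 for C4-N9. The path has a single stage, and along the path H7-N9 and H3-C4 change together. The four forming and breaking bonds have made 57% of their change in bond order on average at the transition state. As for the position of the transition state along the path, the blind forecast that the transition state would be central holds: this is a central transition state.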